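The phenyl member runs as `CO[C:4]([O:3][CH2:7][C:2](c1ccccc1)=[CH2:9])=[S:5]>>CO[C:4](=[O:3])[S:5][CH2:9][C:2](c1ccccc1)=[CH2:7]`, and the phenoxy member runs as `CO[C:4]([O:3][CH2:7][C:2](Oc1ccccc1)=[CH2:9])=[S:5]>>CO[C:4](=[O:3])[S:5][CH2:9][C:2](Oc1ccccc1)=[CH2:7]`.

As drawn, from left to right, either reaction is a [3,3] rearrangement of an O-allylic thiono compound to the S-allylic thiolo compound, drawn as one step.

What stays the same in the phenyl member and the phenoxy member is the reacting chain. Each reactant has a methoxy group on the thiocarbonyl carbon C4, which also carries the double-bonded sulfur S5 and the oxygen O3. O3 links C4 to the methylene carbon C7, C7 is bonded to C2, and C2 is joined by a double bond to the terminal methylene carbon C9. The chain therefore runs S5, C4, O3, C7, C2, C9, and at the transition state these six atoms form a ring with the chair shape. In the one step as drawn, the new bond S5-C9 forms and O3-C7 breaks. C4-O3 rises to a double bond and S5-C4 drops to a single bond; C7-C2 rises to a double bond and C2-C9 drops to a single bond.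

The one group that is changed sits on C2. In the phenyl member a benzene ring is bonded to C2 directly through a ring carbon; in the phenoxy member the same ring is bonded to C2 through an oxygen atom. C2 belongs to neither the bond that forms nor the bond that breaks, and it stands next to C7 and C9, the atoms at which those two bonds change. In each product, S5 links the carbonyl carbon C4 to the methylene carbon C9, and C7 is the terminal methylene carbon of the double bond to C2.

No structure is optimised anew for either level: the geometries are those of B3LYP-D3(BJ)/def2-SVP; the zero of both barriers is the reactant at its lowest located minimum; the barriers are given in electronic energy, in the gas phase; no lower barrier is named where the two lie within 1.0 kcal/mol.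

For the phenyl member the barrier at B3LYP-D3(BJ)/def2-SVP is 26.3 kcal/mol, for the phenoxy member it is 29.0 kcal/mol: the two lie 2.7 kcal/mol apart, and the phenyl member has the lower barrier.

The phenyl member comes to a barrier of 31.4 kcal/mol at ωB97M-V/def2-TZVP, the phenoxy member to one of 34.9 kcal/mol; between the two lies a gap of 3.5 kcal/mol, the phenyl member being the lower.

Going from B3LYP-D3(BJ)/def2-SVP to ωB97M-V/def2-TZVP, the barrier of the phenyl member moves by +5.1 kcal/mol, that of the phenoxy member by +5.9 kcal/mol; taken as the phenoxy member's barrier less the phenyl member's, the gap is +2.7 kcal/mol at B3LYP-D3(BJ)/def2-SVP and +3.5 kcal/mol at ωB97M-V/def2-TZVP, a move of 0.8 kcal/mol.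

For the 155 pairs counted in this class, which 135 reactions make up, by size, the median move is 5.2 kcal/mol for a barrier and 0.4 kcal/mol for a gap, and eight gaps of ten move by 0.8 kcal/mol or less; of the 83 pairs whose gap is called at B3LYP-D3(BJ)/def2-SVP, the order at ωB97M-V/def2-TZVP is the same in 72, the reverse in none and too close to call in 11; this pair is one of those counted.

Turning to a further pair of the class, the gap at ωB97M-V/def2-TZVP is estimated as the gap at B3LYP-D3(BJ)/def2-SVP, plus or minus 0.8 kcal/mol in eight cases of ten; against a gap's 0.4 kcal/mol, a barrier's own median move is 5.2 kcal/mol: twice as much or more; what is counted is what the change of level does to a pair's gap, not the error of either level.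

The gap of this pair moves by 0.8 kcal/mol, which lies within the 0.8 kcal/mol that covers eight cases of ten; the phenyl member has the lower barrier at B3LYP-D3(BJ)/def2-SVP and at ωB97M-V/def2-TZVP alike: the order holds.

How often such an estimate holds was counted on some computed cases of the class; for further cases it may hold less often.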